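Look at the groups on the reacting atoms in this step: `O=[C:3]1[CH2:4][CH2:2][N:6]1c1ccc(C(F)(F)F)cc1>>O=[C:3]=[N:6]c1ccc(C(F)(F)F)cc1.[CH2:4]=[CH2:2]`. What sits where? C3 carries the carbonyl oxygen, N6 carries a phenyl ring with a trifluoromethyl group para to the nitrogen, and C2 and C4 are methylene carbons with hydrogens as their only substituents. As drawn, from left to right, this step is a [2+2] cycloreversion of a beta-lactam to an alkene and an isocyanate.

How many molecules do you count on each side? On the left you have one, a four-membered ring of three carbons and one nitrogen, an amide closed on itself. On the right you have two. One is the aryl isocyanate, a chain of oxygen, carbon and nitrogen joined by two adjacent double bonds, with the aryl ring on its nitrogen. The other is ethene, a pair of methylene carbons joined by a double bond. No atom carries a formal charge on either side.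

Which bonds are gone on the product side? You lose two: C4-C3 breaks, and C2-N6 breaks. These two bonds of the ring share no atom. And what is new on the right? C4-C2 rises to a double bond. N6-C3 rises to a double bond as well, and C3 now stands between two double bonds. Where do the four ring atoms end up? C4 and C2 are the two carbons of ethene, and C3 and N6 are the central carbon and the nitrogen of the isocyanate.

For both reaction energies the reactant side's energy is taken off the product side's: a difference between the separate, relaxed molecules of the two sides; in this class one molecule becomes two; everything here is at B3LYP-D3(BJ)/def2-SVP in the gas phase, the geometries and harmonic frequencies too; free energies are for ideal gases at 298.15 K, each species at 1 atm. For this step the calculation gives a reaction energy of 21.7 kcal/mol in electronic energy and of 6.7 kcal/mol in free energy: its correction is -15.0 kcal/mol. The entropy term alone comes to -11.8 kcal/mol: two molecules move and turn freely where one did, and what was vibration is now free motion; beside the entropy term stands -3.2 kcal/mol of zero-point energy and thermal enthalpy. Whatever the class, over 8,144 computed steps in which one molecule becomes two, the largest with 24 non-hydrogen atoms, around a median of -15.1 kcal/mol, four in five of the corrections lie from -17.1 kcal/mol to -13.3 kcal/mol; where no class is known, take 15.1 kcal/mol off the electronic reaction energy and keep a margin of 2.0 kcal/mol. The margin is too narrow for some kinds of splitting, though, which take off about 18 kcal/mol. For the 46 steps counted in this class alone the correction has a median of -16.8 kcal/mol and spans -17.9 kcal/mol to -16.2 kcal/mol in four cases of five; the step told here stands over that range. On a further step of the class the estimate of the reaction energy in free energy is its electronic reaction energy less 16.8 kcal/mol, give or take 1.1 kcal/mol, as far as that range reaches from the median; both margins are on the correction between the two kinds of energy, neither on the level's own error. On this step, by the count of molecules alone, 21.7 kcal/mol less 15.1 kcal/mol gives 6.6 kcal/mol, 0.1 kcal/mol from the computed 6.7 kcal/mol: inside the count's margin of 2.0 kcal/mol. By the class's rule the estimate is 21.7 kcal/mol less 16.8 kcal/mol, or 4.9 kcal/mol: a gap of 1.8 kcal/mol to the computed 6.7 kcal/mol, outside that rule's margin of 1.1 kcal/mol; here the coarser rule comes nearer.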